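Which of the two carbon-nitrogen bonds at stake in this step changes first? The step is drawn as `C[Si](C)(C)C/[CH:2]=[CH:9]/[CH2:1][N:5]=[N+:3]=[N-:7]>>C[Si](C)(C)C[C@@H:2]([CH:9]=[CH2:1])[N:7]=[N+:3]=[N-:5]`. As drawn, from left to right, this step is a [3,3]-sigmatropic shift of an allylic azide (Winstein rearrangement). Read from the left, the chain carries the azide through N5 on C1, a methylene end, and C1 is joined to C9, which is double-bonded to C2. C2 bears the trimethylsilylmethyl group. On the right, N7 is bonded to C2, the carbon with that group, and C9 and C1 form the vinyl end. N7-C2 forms and N5-C1 breaks, in the same step. C1-C9 rises to a double bond, and C9-C2 drops to a single bond. Does the new contact at the substituted carbon keep pace with the loss at the methylene end, and where between the two ends of the path does the crossing point lie?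

How long are the two contacts at the transition state? The optimised structure has 2.15 Å for N7-C2 and 2.17 Å for N5-C1 at the transition state. Bond orders are Wiberg bond orders in the IAO basis and charges are IAO charges, at B3LYP-D3(BJ)/def2-SVP. How far has each bond come in those terms? N7-C2 stands at 35% of its change in bond order at the transition state, and N5-C1 stands at 66% of its change in bond order. The same structure has N7-C2 with a bond order of 0.32 and N5-C1 with a bond order of 0.32. Within the chain come C1-C9 with a bond order of 1.52 and C9-C2 with a bond order of 1.40.

Which way does charge run between N7 and C2? The calculation has -0.20 e on N7 at the reactant end of the path and -0.11 e on C2. Next come -0.33 e on N7 at the transition state and 0.00 e on C2.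

Where does that place the structure on the path? The transition state is central, and on average the two forming and breaking bonds stand at 51% of their change in bond order at the transition state. As for the sequence, along the path N5-C1 changes before N7-C2, and the path has a single stage.

How high is the climb over this point? Barriers are counted from the minimum at the reactant end of the path; unless something else is named they are given in electronic energy, in the gas phase, at ωB97M-V/def2-TZVP//B3LYP-D3(BJ)/def2-SVP. The calculation gives a barrier in electronic energy above the minimum at the reactant end of the path at ωB97M-V/def2-TZVP//B3LYP-D3(BJ)/def2-SVP in the gas phase that comes to 25.5 kcal/mol. Where does the step end? It closes with a 1.0 kcal/mol reaction energy in electronic energy between the minima at the two ends of the path at ωB97M-V/def2-TZVP//B3LYP-D3(BJ)/def2-SVP in the gas phase.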